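`Clc1ccccc1[N:8]=[N+:1]=[N-:2].C/[CH:9]=[CH:7]/C=O`

The bonds of this step change in a ring of five reacting atoms at the saddle point, N8, N1, N2, C7 and C9, and the reaction as drawn is `Clc1ccccc1[N:8]=[N+:1]=[N-:2].C/[CH:9]=[CH:7]/C=O>>C[C@@H:9]1[N:8](c2ccccc2Cl)[N:1]=[N:2][C@H:7]1C=O`. As drawn, from left to right, this step is a 1,3-dipolar cycloaddition of an azide to an alkene. The azide carries the chlorinated benzene ring on N8, and its chain of nitrogen atoms runs from N8 through N1 to the terminal N2. The alkene has a methyl group on C9 and a carbonyl group on C7. Two bonds form, N8-C9 and N2-C7. In the drawn product N8-N1 drops to a single bond, and C9-C7 drops to a single bond. At the saddle point the carbonyl group on C7 is s-cis, its oxygen on the same side of its bond to C7 as the double bond C9-C7.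

The saddle point and the minima on both sides were optimised at B3LYP-D3(BJ)/def2-SVP in the gas phase, and every other level named here is a single point on those geometries. Two questions are open. How high is the barrier at each level, and what energy separates the two sides of the arrow? Here the level is B3LYP-D3(BJ)/def2-SVP in the gas phase, energies are told in electronic energy and a barrier is measured from the separated molecules, save where something else is named.

Take first the two levels that keep the basis set of the optimisation. Going from B3LYP-D3(BJ)/def2-SVP to B3LYP/def2-SVP//B3LYP-D3(BJ)/def2-SVP, in electronic energy in the gas phase, raises the barrier, counted from the separated molecules, by 9.1 kcal/mol. With the same basis set and another functional, going from B3LYP-D3(BJ)/def2-SVP to PBE0-D3(BJ)/def2-SVP//B3LYP-D3(BJ)/def2-SVP, in electronic energy in the gas phase, moves the barrier, counted from the separated molecules, by 0.1 kcal/mol: the two values count as about the same. Two levels remain, and they share a second basis set. The first of this pair brings its own functional: going from B3LYP-D3(BJ)/def2-SVP to ωB97M-V/def2-TZVP//B3LYP-D3(BJ)/def2-SVP, in electronic energy in the gas phase, raises the barrier, counted from the separated molecules, by 5.3 kcal/mol. The other member of the pair closes the series of shifts: going from B3LYP-D3(BJ)/def2-SVP to ωB97X-D/def2-TZVP//B3LYP-D3(BJ)/def2-SVP, in electronic energy in the gas phase, raises the barrier, counted from the separated molecules, by 8.0 kcal/mol.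

What, then, are the barriers themselves? In the same order of levels, with the level of the optimisation at the head, the barrier in electronic energy above the separated molecules in the gas phase, always with the saddle point and the minima on both sides as optimised at B3LYP-D3(BJ)/def2-SVP, comes to 10.3 kcal/mol at B3LYP-D3(BJ)/def2-SVP, 19.4 kcal/mol at B3LYP/def2-SVP, 10.2 kcal/mol at PBE0-D3(BJ)/def2-SVP, 15.6 kcal/mol at ωB97M-V/def2-TZVP and 18.3 kcal/mol at ωB97X-D/def2-TZVP.

Now the energy between the two sides of the arrow, in that order again. The level of the optimisation places the product at a -23.9 kcal/mol reaction energy in electronic energy between the separate, relaxed molecules of the two sides at B3LYP-D3(BJ)/def2-SVP in the gas phase. The two other levels on the first basis set give a -15.3 kcal/mol reaction energy in electronic energy between the separate, relaxed molecules of the two sides at B3LYP/def2-SVP//B3LYP-D3(BJ)/def2-SVP in the gas phase and a -31.4 kcal/mol reaction energy in electronic energy between the separate, relaxed molecules of the two sides at PBE0-D3(BJ)/def2-SVP//B3LYP-D3(BJ)/def2-SVP in the gas phase. The pair on the second basis set gives a -28.3 kcal/mol reaction energy in electronic energy between the separate, relaxed molecules of the two sides at ωB97M-V/def2-TZVP//B3LYP-D3(BJ)/def2-SVP in the gas phase and a -24.9 kcal/mol reaction energy in electronic energy between the separate, relaxed molecules of the two sides at ωB97X-D/def2-TZVP//B3LYP-D3(BJ)/def2-SVP in the gas phase.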